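`C/[N:5]=[N+:4](\C)[N-:3]C1CC1.C1C[CH:1]=[CH:8]O1`

N5-C1 and N3-C8 are the new bonds to make, and N5-N4 drops to a single bond and C1-C8 drops to a single bond, in this reaction as drawn: `C/[N:5]=[N+:4](\C)[N-:3]C1CC1.C1C[CH:1]=[CH:8]O1>>C[N:5]1[N:4](C)[N:3](C2CC2)[C@@H:8]2OCC[C@H:1]12`. As drawn, from left to right, this step is a 1,3-dipolar cycloaddition of an azimine to an alkene. The molecule on the left is a chain of three nitrogens. N5 carries a methyl group and is double-bonded to N4. N4 carries another methyl group and the formal positive charge, and N3 carries a cyclopropyl group and the formal negative charge. Its partner is a five-membered ring of four carbons and one oxygen, with a double bond between C1 and C8. C8 is bonded to the ring oxygen, C1 is bonded to a ring methylene, and each of these two carbons carries one hydrogen. The product side holds one neutral molecule with two five-membered rings that share C1 and C8. One ring is made up of N5, N4, N3, C8 and C1; the other is the oxygen ring of the partner. C8 ends up bearing the ring oxygen and N3 as well as C1 and its hydrogen, and C1 bears N5. The drawing fixes the configuration at both C1 and C8.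

Both levels are run on one set of geometries, from B3LYP-D3(BJ)/def2-SVP; electronic energies in the gas phase are used throughout; a reaction energy is the difference between the separate, relaxed molecules of the two sides. This step's reaction energy is -38.9 kcal/mol at M06-2X/def2-TZVP and -41.4 kcal/mol at ωB97M-V/def2-TZVP: a shift of -2.5 kcal/mol. Over 232 counted steps of this class, shifts run from -2.6 kcal/mol to -1.2 kcal/mol in eight cases of ten, with a median of -2.1 kcal/mol; among those counted, this step lies inside that span. For a further step of this class, the estimate of the reaction energy at ωB97M-V/def2-TZVP is the value at M06-2X/def2-TZVP less 2.1 kcal/mol, allowing 0.9 kcal/mol, that span's farthest reach from its median; it is the shift's spread that the margin measures: how near either level comes to the true value is another matter. On this step: -38.9 kcal/mol less 2.1 kcal/mol gives -41.0 kcal/mol, against -41.4 kcal/mol at ωB97M-V/def2-TZVP, a gap of 0.4 kcal/mol, inside the margin.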